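A: The forecaster could see the structures, the bonds that change, the level and the medium. It saw no number of the calculation. The reaction as drawn is `n1[c:7]([O-:5])c(-c2cccc3ccccc23)c(o1)C1CCNCC1.C[CH2:4][Br:9]>>c1cccc2c1c(-c1c(C3CCNCC3)on[c:7]1[O:5][CH2:4]C)ccc2.[Br-:9]`.

B: What can be read off the drawing?

A: In the substrate, O5 carries the formal negative charge and is bonded to C7. In the bromoethane, C4 carries Br9 and a methyl group. O5-C4 forms and C4-Br9 breaks. The step is a halide displacement at carbon by an aryloxide.

B: How did the forecaster picture that step?

A: The forecaster pictured a one-step backside attack of O5 on C4. It reasoned that the negative charge would be shared between O5 and the ring atoms. It judged that this oxygen would be stabilized and only moderately basic.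

B: What did that mean for the barrier?

A: It expected a higher barrier for this oxygen than for a hard alkoxide. The methyl group on C4 should add some cost. The naphthyl group beside C7 should have only a small effect on O5. The forecaster reasoned that weak contacts between the anion and the hydrogens of the bromoethane would be given up at the transition state.

B: And the two changing bonds?

A: The forecaster reasoned that the attacker was weak and the reaction only mildly exothermic. It expected C4-Br9 to be stretched beyond its normal length. O5-C4 should remain longer than a finished ether bond.

B: Then to the calculation.

A: The neural network potential OrbMol v2 yielded both energies and geometries. Gas-phase free energy (298 K and 1 atm, low modes after Grimme) is meant, measured from the partners' complex, save where noted.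

B: What is the barrier?

A: The computation yields a barrier of 14.5 kcal/mol. The blind forecast of 19.0 kcal/mol for the barrier proved 4.5 kcal/mol too high. The barrier belongs to one initial conformer.

B: What does the bonding look like at the transition state?

A: The charges and the Wiberg bond orders are from GFN2-xTB. Computed bonding comes out with an O5-C4 bond order of 0.29 at the saddle point, a C4-Br9 bond order of 0.53 and an O5-C7 bond order of 1.33. Beside these, the substrate has given up charge at the transition state, and the bromoethane has taken up charge at the saddle point.

B: Now the bond that breaks.

A: The optimised structures have C4-Br9 measuring 1.98 Å at the reactant end of the path and C4-Br9 measuring 2.44 Å at the saddle. The guess of 2.42 Å for C4-Br9 turned out 0.02 Å too short.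

B: And the bond that forms?

A: Here the structures give O5-C4 at 1.45 Å at the path's end and O5-C4 measuring 2.09 Å in the transition structure. The forecast of 2.00 Å for O5-C4 lay 0.09 Å too short. The potential approximates ωB97M-V/def2-TZVPD.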